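`CC(C)(C)C(=O)[CH:1]=[CH2:2].C[C:7](=[O:3])[O:4][OH:6]`

I start with what sits where. C1 and C2 share the double bond. C1 carries the ketone carbon, and that carbon carries a tert-butyl group. C2 is a bare methylene end. In the other molecule, C7 bears a methyl group, the carbonyl oxygen O3 and the oxygen O4. O4 is tied to O6, and O6 bears H6.

Here is the step as drawn: `CC(C)(C)C(=O)[CH:1]=[CH2:2].C[C:7](=[O:3])[O:4][OH:6]>>CC(C)(C)C(=O)[C@@H:1]1[CH2:2][O:6]1.C[C:7]([OH:3])=[O:4]`. As drawn, from left to right, this step is an epoxidation of an alkene by a peracid (the Prilezhaev reaction).

I read the changes off the drawing. C2-O6 forms. C1-O6 forms. H6-O3 forms. O6-H6 breaks. O6-O4 breaks. C2-C1 drops to a single bond. C7-O3 drops to a single bond, and O4-C7 rises to a double bond. So O6 moves over to the two carbons, and H6 moves over to O3. I commit to this list of changes.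

Now what one would expect. The forecaster reasoned that the ketone next to C1 would pull electron density out of the double bond. It argued that a poorer donor would face a barrier above that of a plain alkene. The forecaster thought that O6-O4 would be stretched while the carbon-oxygen bonds were still long. The forecaster expected O6-O4 to change ahead of C2-O6. It pictured one continuous stage with no intervening minimum. The transition state should lie at a central position.

I walk the path now. By bond order is meant the Wiberg bond order in the IAO basis, by charge the IAO charge. Unless something else is named, barriers are counted from the complex of the two partners and given in electronic energy, in the gas phase, at B3LYP-D3(BJ)/def2-SVP.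

I look at O6 and its partners C2, C1, H6 and O4. 24% into the stretch of the path in which the bonds change, the electronic energy at B3LYP-D3(BJ)/def2-SVP in the gas phase stands at 16.0 kcal/mol above the complex of the two partners; C2-O6 is 2.18 Å long (bond order 0.16), C1-O6 is 2.28 Å long (0.12), H6-O3 is 1.63 Å long (0.14), O6-H6 is 1.00 Å long (0.72), O6-O4 is 1.64 Å long (0.77).

Where does the transition state lie? The transition state lies at 46% of the stretch of the path in which the bonds change. The blind forecast that the transition state would be central does not hold: early or late is judged here by the bond orders: on average the several forming and breaking bonds have come 31% of their way at the transition state (early under 40%, late over 60%), which makes it early; the place on the way, in per cent of the stretch, is a second measure.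

How high is that saddle point? The calculation gives a 30.1 kcal/mol barrier at ωB97M-V/def2-TZVP//B3LYP-D3(BJ)/def2-SVP in the gas phase, in electronic energy, above the complex of the two partners. The path itself has a 20.6 kcal/mol barrier at B3LYP-D3(BJ)/def2-SVP in the gas phase, in electronic energy, above the complex of the two partners. The blind forecast of 21.0 kcal/mol for the barrier in electronic energy above the complex of the two partners at B3LYP-D3(BJ)/def2-SVP in the gas phase came out 0.4 kcal/mol too high, which counts as a hit.

Do the bonds change together or one after the other? Along the path H6-O3 lags behind O6-O4. Along the path H6-O3 and O6-H6 change together. Now O6-O4 beside C2-O6. The blind forecast that O6-O4 would change before C2-O6 along the path has the numbers leaning for it: the printed bond orders put O6-O4 ahead, though not by enough on every measure for a firm call. The forecast that the path would run in one stage holds: along the path the bonds change in one stage.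

Next I check H6 and its two oxygens, O6 and O3. 74% into the stretch of the path in which the bonds change, the electronic energy at B3LYP-D3(BJ)/def2-SVP in the gas phase stands at 11.0 kcal/mol above the complex of the two partners; C2-O6 is 1.69 Å long (bond order 0.71), C1-O6 is 1.87 Å long (0.57), H6-O3 is 1.39 Å long (0.34), O6-H6 is 1.14 Å long (0.52), O6-O4 is 2.09 Å long (0.19).

The path goes on beyond the point at 74% of that stretch: the energy there is still 63.6 kcal/mol above the minimum at the product end of the path. The whole step comes out with a -52.6 kcal/mol reaction energy at B3LYP-D3(BJ)/def2-SVP in the gas phase, in electronic energy, between the minima at the two ends of the path.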